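Two bonds have to be made in `CC(C)C[C:3]([C:7](C)=[O:2])=[C:1]=[O:8].C[C:6]#[CH:10]>>CC(C)C[c:3]1[c:7](C)[o:2][cH:10][c:6](C)[c:1]1=[O:8]`, O2-C10 and C1-C6, and none has to be broken outright. The step drawn here, read from left to right, is a [4+2] cycloaddition of an alpha-oxoketene with an alkyne to a 4H-pyran-4-one.

What are the two molecules? In the oxoketene `C[C:7](=[O:2])[C:3](=[C:1]=[O:8])CC(C)C`, the carbon C3 carries three groups: an isobutyl group, an acetyl group and the ketene unit. The acetyl group has C7 as its carbonyl carbon and O2 as its oxygen, and C7 also bears a methyl group. In the ketene unit, C3 is doubly bonded to C1, and C1 is doubly bonded to O8. The alkyne `[CH:10]#[C:6]C` is propyne: C6 carries the methyl group, C10 carries the hydrogen, and a triple bond joins the two.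

Which atom meets which? The acetyl oxygen O2 bonds to C10, the alkyne carbon with the hydrogen. The ketene carbon C1 bonds to C6, the alkyne carbon with the methyl group. The chain O2, C7, C3, C1 of the oxoketene takes up C10 and C6 at its two ends.

What happens to the bonds already there? O2-C7 drops to a single bond, C7-C3 rises to a double bond and C3-C1 drops to a single bond. The triple bond C10-C6 becomes a double bond.

What is new in the product? The structure `C[c:7]1[o:2][cH:10][c:6](C)[c:1](=[O:8])[c:3]1CC(C)C` has a six-membered ring of O2, C7, C3, C1, C6 and C10, with O2 as its one ring oxygen. C1 now bears O8 as a carbonyl group outside the ring, and C10 keeps its hydrogen, C6 and C7 their methyl groups, and C3 its isobutyl group.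

Geometries from B3LYP-D3(BJ)/def2-SVP; on them electronic energies in the gas phase, barriers from the separated molecules. 26.0 kcal/mol at B3LYP/def2-SVP, 20.0 kcal/mol at B3LYP-D3(BJ)/def2-SVP: this step's barrier moves by -6.0 kcal/mol between the two. Over 47 steps of the class, computed alike, that change has a median of -5.9 kcal/mol; its middle eight tenths run from -7.9 kcal/mol to -5.5 kcal/mol: this step lies inside that span. Add the class's median to a barrier at B3LYP/def2-SVP: in eight of ten or more of these steps the sum lay within 2.0 kcal/mol of the barrier at B3LYP-D3(BJ)/def2-SVP; on a next step of the class allow for as much. For this step too the sum came within the allowance: 20.1 kcal/mol, 0.1 kcal/mol from its barrier at B3LYP-D3(BJ)/def2-SVP.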